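How high is the barrier for the passage of a hydride from an iron pincer complex to an aromatic aldehyde? The step is drawn here: `COc1cc(OC)c2c(C)c([CH:9]=[O:4])[o:8]c2c1C(=O)[NH2:5].[FeH2:7]<-1<-2(<-[P:3](CC[NH:6]2CC[P]1(C)C)(C)C)<-[C-]#[O+]>>COc1cc(OC)c2c(C)c([CH2:9][O-:4])[o:8]c2c1C(=O)[NH2:5].[FeH+:7]<-1<-2(<-[C-]#[O+])<-[P:3](CC[NH:6]1CC[P]2(C)C)(C)C`. Energies and structures come from OrbMol v2, which is a neural network potential. On the left stand the aldehyde and the iron complex as separate drawn molecules. The aldehyde is a benzofuran, in which a five-membered furan ring holding O8 is fused to a six-membered benzene ring. The benzene ring bears two methoxy groups and a primary amide whose nitrogen carries H5. The furan ring bears a methyl group and, on the carbon bonded to O8, the formyl group of C9 and O4. At the start Fe7 carries carbon monoxide and an amine pincer with two dimethylphosphino arms. Each arm joins N6 to a phosphorus atom through an ethylene chain and forms a five-membered ring with Fe7, and P3 is the labelled phosphorus of one arm. Fe7 also carries the hydrides H7a and H7b, and the amine N6 carries H6. The change drawn is a hydride transfer from iron to a carbonyl carbon, which gives an ion pair. By the drawing, C9-H7a forms, and Fe7-H7a breaks. On the right, C9 carries the former H7a, O4 bears a negative charge, Fe7 bears a positive charge, and H7b remains on Fe7.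

The drawing leaves several matters open. How far has H7a travelled between Fe7 and C9 at the top of the barrier? Does it part from Fe7 entirely? Does H6 remain on N6, and does it reach O4? Does the amide hydrogen H5 come near O8? Does the step end uphill? The shape at the three points and the energies answer these.

The complex was taken as a singlet throughout. At the start the two drawn molecules lie together as one complex. No bond lengths are given for the start and the end, as too few were checked. C9-H7a comes to 1.60 Å at the top of the barrier, and Fe7-H7a is 1.63 Å at the top of the barrier. O4···H6 is 1.82 Å at the top of the barrier, and N6-H6 is 1.03 Å at the top of the barrier. O4-C9 stands at 1.25 Å at the top of the barrier. Fe7-H7b reads 1.55 Å at the top of the barrier, and Fe7-P3 measures 2.19 Å at the top of the barrier. Fe7-N6 measures 2.07 Å at the top of the barrier. H5···O8 is 2.9 Å in the starting form, 2.1 Å at the top of the barrier and 2.1 Å in the final form. At the end H7a still bridges to Fe7, though the drawing shows no bond. At the end H6 is still on N6 and holds O4, and the two ions lie together as a pair.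

The energies complete the walk. OrbMol v2 imitates ωB97M-V/def2-TZVPD; a small network trained at this level on like steps corrected the electronic energies. The electronic energies hold no zero-point energy, and a hydrogen moves in this step. Barriers are counted from the starting form, in gas-phase electronic energy. The step has a barrier that comes to 6.1 kcal/mol. The start is one located arrangement of the partners, in one conformer, which need not be the lowest. The end lies 1.9 kcal/mol above the start.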